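`C[C:7](=[CH2:2])/[CH:8]=[CH:5]/Cl.NC(=O)[CH:1]=[CH2:6]`

The forecaster thought at once of a ring closure in a single event. It pictured the four-carbon chain of one molecule, from C2 over C7 and C8 to C5, meeting the carbon-carbon double bond of the other. The structures as drawn are `[CH2:2]=[C:7](C)/[CH:8]=[CH:5]/Cl` and `[CH2:6]=[CH:1]C(N)=O`, and the product is `C[C:7]1=[CH:8][C@H:5](Cl)[CH2:6][C@@H:1](C(N)=O)[CH2:2]1`, a six-membered ring. In the chain, C7 carries a methyl group and C5 a chlorine atom. In the other molecule, C1 carries the amide group and C6 is a plain methylene end. C2-C1 forms and C5-C6 forms. To fix the names, partner A is `[CH2:2]=[C:7](C)/[CH:8]=[CH:5]/Cl`, which bears C2, C5, C7 and C8, and partner B is `[CH2:6]=[CH:1]C(N)=O`, which bears C1 and C6.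

How high would the climb be? The forecaster reasoned that the amide group would pull down the accepting orbital of its double bond and gather that orbital on C6. It thought that the methyl group on C7 would feed electron density mainly to C2, and that the chlorine would make C5 the poorer nucleophile. The forecaster judged that the pairing given here, C5 with C6 and C2 with C1, should therefore miss the best electronic match and should cost something extra. The forecaster concluded that the barrier should lie somewhat above that of a pair without substituents.

How long would the two new bonds be at the saddle point? The forecaster argued that C5-C6 would end on the bigger accepting lobe and should be the tighter contact. C2-C1, ending on the carbon that bears the amide group, was expected to be the longer one. The difference between them was expected to stay small, and both distances were expected to fall in the range common to ring closures of this kind.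

Where on the way would the saddle point sit? The forecaster pictured a ring roughly midway in its making, and it guessed a central position.

Now to the calculation, beginning with the geometry. The reacting atoms form a ring of six atoms at the transition state, in the exo arrangement, and the path runs in one stage. The optimised saddle point has a single imaginary frequency of 493i cm-1. Within that structure the contact at the methylene end of partner A is C2-C1 at 2.35 Å at the transition state. The forecast of 2.32 Å for C2-C1 is 0.03 Å shorter than the calculated value and counts as a hit.

The other contact starts at the carbon that bears chlorine. The optimised structure has C5-C6 at 2.13 Å. On this distance, the forecast of 2.18 Å for C5-C6 is 0.05 Å longer than the calculated value and counts as a hit.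

The next question is the height of the climb. A convention comes in here: unless something else is named, an energy here is an electronic energy at ωB97M-V/def2-TZVP on geometries from B3LYP-D3(BJ)/def2-SVP in the gas phase, and a barrier is counted from the separated molecules. With that settled, the calculation finds a barrier in electronic energy above the separated molecules at ωB97M-V/def2-TZVP//B3LYP-D3(BJ)/def2-SVP in the gas phase that comes to 18.1 kcal/mol. The blind forecast of 21.5 kcal/mol for the barrier in electronic energy above the separated molecules at ωB97M-V/def2-TZVP//B3LYP-D3(BJ)/def2-SVP in the gas phase lies 3.4 kcal/mol over the calculated value.

What remains is how far the bonding has come at the saddle point. For what follows, the charges are IAO charges and the bond orders are of Wiberg's kind, in the IAO basis, at B3LYP-D3(BJ)/def2-SVP. For one new bond, C2-C1 has covered 31% of the way to its product bond order at the transition state, and for the other, C5-C6 has covered 40% of the way to its product bond order. Within the chain of partner A the calculation shows a bond order of 1.51 for C2-C7, a bond order of 1.34 for C7-C8 and a bond order of 1.45 for C8-C5. Over both contacts, on average the two forming bonds stand at 36% of their change in bond order. As to the position of the saddle point, the blind forecast that the transition state would be central does not hold: the saddle point is early.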